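On the board we have `O=C1C[C@H]2O[C@H]([C@@H](Cl)c3ccccc3)[C@H]([OH:9])[C@H]2O1.Cn1cc[n+:5]([C:7](C)=O)c1.CC(C)[C:8](=O)[O-:6]>>C[C:7](=O)[O:9][C@@H]1[C@H]2OC(=O)C[C@H]2O[C@@H]1[C@@H](Cl)c1ccccc1.CC(C)[C:8](=O)[OH:6].Cn1cc[n:5]c1`. Let us read the neighbourhood of each reacting atom before we ask anything else. The substrate is two fused five-membered rings, a cyclic ether and a lactone. O9 and H9 make up the hydroxyl group on a carbon of the ether ring. One neighbour of that carbon bears a side chain with a chlorine and a phenyl ring on the same carbon; the other neighbour is a ring-fusion carbon bonded to the lactone oxygen. In the acetyl methylimidazolium, C7 is the acetyl carbonyl carbon: it carries a methyl group and a doubly bonded oxygen, and it is bonded to N5, the ring nitrogen drawn with the positive charge. The other ring nitrogen carries a methyl group. In the isobutyrate, O6 is the oxygen drawn with the negative charge, on C8, which also bears a doubly bonded oxygen and an isopropyl group.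

The step is an acyl transfer from an acyl imidazolium ion to an alcohol, with a carboxylate taking the proton.

Reading the two sides of the arrow, O9-C7 forms and H9-O6 forms, while C7-N5 breaks and O9-H9 breaks. In the products, O9 carries the acetyl group, O6 of isobutyric acid carries H9, and N5 is a neutral ring nitrogen. Neither ring of the substrate opens, and the chlorine stays on its carbon.

So we have questions for the transition state. Does H9 stand nearer to O9 or to O6 there? How long are C7-N5 and O9-C7 in that one structure?

Our reference for the bonds that break is a C7-N5 distance of 1.45 Å at the path's reactant end and an O9-H9 distance of 1.00 Å at the path's reactant end. Our reference for the bonds that form is an O9-C7 distance of 1.37 Å at the path's end and an H9-O6 distance of 0.98 Å at the path's product end. The optimised geometry between these two pictures has 1.81 Å for O9-C7 and 1.04 Å for H9-O6 and 1.52 Å for C7-N5 and 1.50 Å for O9-H9 at the saddle point.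

What do the bond orders say about that same structure? We turn to them now, and Wiberg bond orders were taken from GFN2-xTB. The bonds drawn as forming show O9-C7 with a bond order of 0.46 at the saddle and H9-O6 with a bond order of 0.70. The bonds drawn as breaking show C7-N5 with a bond order of 0.81 and O9-H9 with a bond order of 0.14. In the isobutyrate part, the computation shows C8-O6 with a bond order of 1.24.

Two questions remain: how high does the barrier lie, and what is the reaction energy? For these, barriers are counted from the minimum on the reactant side, as gas-phase electronic energy; at the reactant end the molecules lie together as a single complex. Energies and geometries rest on a neural network potential, OrbMol v2. The potential approximates ωB97M-V with def2-TZVPD. A small network taught on like steps at the potential's target DFT level adjusted the electronic energies and left the geometries unchanged. The calculation assigns this step an activation barrier of 12.3 kcal/mol. The balance of the step is a -6.7 kcal/mol reaction energy, between the two end minima, with the products still together as one complex. The start is one located arrangement of the partners, in one conformer, which need not be the lowest. The electronic energies include no zero-point energy, while a hydrogen moves in this step. The path ends with the imidazole off the carbon, and a shallow adduct in between cannot be ruled out at the reference level.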